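The question: how high is the barrier of the step `C1C[N+:3]([O-:2])=[CH:9]C1.N#CC[C:5]#[CH:1]>>N#CC[C:5]1=[CH:1][C@H:9]2CCC[N:3]2[O:2]1`, and what does its transition state look like?

The forecaster saw only the structures, the bonds that change, the level and the medium, and no number of the calculation. As drawn, from left to right, this step is a 1,3-dipolar cycloaddition of a nitrone to an alkyne. Partner A is `[O-:2][N+:3]1=[CH:9]CCC1`, which bears O2, N3 and C9, and partner B is `[CH:1]#[C:5]CC#N`, which bears C1 and C5.

Reading the drawing comes first. Partner A is a five-membered ring in which N3 carries O2 and is double-bonded to C9, with a formal positive charge on N3 and a formal negative charge on O2. Partner B has its triple bond between C1 and C5. C1 is the terminal carbon, bearing one hydrogen, and C5 bears the chain that ends in the cyano group. Two bonds form, C9-C1 and O2-C5. In the product as drawn, C9-N3 is a single bond and C1-C5 is a double bond.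

The forecaster reasoned that the ring of partner A would lock the dipole in a reactive geometry and should lower the barrier. It argued that the cyano group would withdraw electron density inductively and make the alkyne slightly more electrophilic. It mistook C9 for the nucleophilic end, which in a nitrone is the oxygen, and so expected that withdrawal to favour attack of C9 on the open end C1, with O2 closing onto C5. The forecaster concluded that the forming C9-C1 distance would be shorter than the forming O2-C5 distance. It reasoned that the alkyne would have bent little at the transition state and that the nitrone would not yet have pyramidalised. It expected an early transition state. It guessed a value for the barrier and for each forming distance.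

Now the calculation, item by item. The optimised saddle point has a single imaginary frequency of 433i cm-1, and along the path the bonds change in one stage. The carbon-carbon contact comes first: the structure shows C9-C1 measuring 2.20 Å at the transition state, and the forecast of 2.20 Å for C9-C1 proved exactly right, which counts as a hit. The second new contact appears with O2-C5 measuring 2.07 Å. The forecast of 2.35 Å for O2-C5 proved 0.28 Å too long. The guess that the forming C9-C1 distance would be shorter than the forming O2-C5 distance did not hold. For comparison, the path ends with C9-C1 measuring 1.51 Å at the product end of the path and O2-C5 measuring 1.36 Å.

Charges are IAO charges and bond orders are Wiberg bond orders in the IAO basis, at B3LYP-D3(BJ)/def2-SVP. How far have the bonds come? The two new bonds carry a bond order of 0.34 for C9-C1 at the transition state and a bond order of 0.31 for O2-C5. The bonds inherited from the reactants show a bond order of 1.37 for C9-N3, a bond order of 2.50 for C1-C5 and a bond order of 1.23 for O2-N3. Expressed as progress, C9-C1 stands at 34% of its change in bond order, and O2-C5 stands at 30% of its change in bond order. The two forming bonds have made 32% of their change in bond order on average. On the look of the saddle point, the blind forecast that the transition state would be early holds: the saddle point is early.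

Next comes the charge passing between the molecules: partner A has given up 0.08 e of charge at the transition state, and partner B has taken up 0.08 e of charge at the transition state. The frontier orbitals of the separated partners offer two pairings. The gap from the HOMO of partner B to the LUMO of partner A at B3LYP-D3(BJ)/def2-SVP, 7.7 eV, is larger than the gap from the HOMO of partner A to the LUMO of partner B at B3LYP-D3(BJ)/def2-SVP, 5.8 eV.

The energy remains to be answered. Energies are given in electronic energy with zero-point energy at ωB97M-V/def2-TZVP//B3LYP-D3(BJ)/def2-SVP in the gas phase and a barrier is counted from the separated molecules, unless something else is named. The height of the saddle point can be split into three terms. The 13.0 kcal/mol of electronic energy to distort partner A, the 11.1 kcal/mol of electronic energy to distort partner B and the electronic interaction energy of -19.8 kcal/mol between them add up to the barrier of 4.3 kcal/mol in electronic energy above the separated molecules at B3LYP-D3(BJ)/def2-SVP in the gas phase. Two continuum media each add one entry. Going from the gas phase to the SMD (solvation model based on density) continuum model of toluene at B3LYP-D3(BJ)/def2-SVP, in electronic energy, raises the barrier, counted from the separated molecules, by 2.6 kcal/mol. Going from the gas phase to the SMD (solvation model based on density) continuum model of acetonitrile at B3LYP-D3(BJ)/def2-SVP, in electronic energy, raises the barrier, counted from the separated molecules, by 4.1 kcal/mol. Across the whole step the calculation arrives at a reaction energy of -50.5 kcal/mol in electronic energy with zero-point energy between the separate, relaxed molecules of the two sides at ωB97M-V/def2-TZVP//B3LYP-D3(BJ)/def2-SVP in the gas phase. The answer to the first half of the question closes with the comparison of levels. Keeping the structures of the saddle point and of the minima on both sides as B3LYP-D3(BJ)/def2-SVP gave them, the barrier in electronic energy with zero-point energy above the separated molecules in the gas phase is 5.5 kcal/mol at B3LYP-D3(BJ)/def2-SVP, 5.1 kcal/mol at B3LYP-D3(BJ)/6-31G(d), 9.6 kcal/mol at M06-2X/6-311+G(d,p), 11.2 kcal/mol at ωB97X-D/6-311+G(d,p) and 9.9 kcal/mol at ωB97M-V/def2-TZVP. The blind forecast of 14.5 kcal/mol for the barrier in electronic energy with zero-point energy above the separated molecules at ωB97M-V/def2-TZVP//B3LYP-D3(BJ)/def2-SVP in the gas phase proved 4.6 kcal/mol too high.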